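Here is what you have on the board today: `CO/[CH:9]=[CH:6]/[CH:5]=[O:4].c1ccc(S[CH:7]=[CH2:3])cc1>>CO[C@@H:9]1[CH:6]=[CH:5][O:4][C@@H:7](Sc2ccccc2)[CH2:3]1`. The forecaster thought that the sulfur on the vinyl group would make that molecule the electron-rich one, and that the carbonyl would leave the other molecule electron-poor.

As drawn, from left to right, this step is a hetero-Diels-Alder reaction of a heterodiene with an alkene.

Partner A is `CO/[CH:9]=[CH:6]/[CH:5]=[O:4]`, which bears O4, C5, C6 and C9, and partner B is `[CH2:3]=[CH:7]Sc1ccccc1`, which bears C3 and C7.

Read the drawing with me. Which bonds must form? C9-C3 and O4-C7 form, and the product carries a six-membered ring that holds O4. C6-C5 rises to a double bond, while C5-O4, C9-C6 and C3-C7 each drop to a single bond. The methoxy group stays on C9, and the phenylthio group stays on C7.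

Now go back to the forecaster. The forecaster reasoned that the occupied orbital of partner B would have its largest coefficient on C3. That carbon should pair with C9, and the sulfur-bearing C7 should bind O4. The forecaster expected C9-C3 to be well advanced at the transition state. It expected O4-C7 to stay long and loosely forming. The forecaster judged the polarity match good, so the barrier should be relatively low. The forecaster concluded that the transition state would be early, because the stronger bond would be only partly formed and the other barely started.

So open the calculation. The optimised saddle point carries a single imaginary frequency of 477i cm-1. How far apart are C9 and C3 there? The structure has C9-C3 measuring 1.89 Å at the transition state; the forecast of 2.05 Å for C9-C3 proved 0.16 Å too long. Next along the path comes C9-C3 measuring 1.54 Å at the product end of the path. And what about the oxygen end? You find O4-C7 measuring 2.29 Å at the transition state; the forecast of 2.60 Å for O4-C7 proved 0.31 Å too long. The path closes with O4-C7 measuring 1.42 Å at the product end of the path.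

How far have the bonds travelled? Here you need a definition: by bond order is meant the Wiberg bond order in the IAO basis, by charge the IAO charge, at B3LYP-D3(BJ)/def2-SVP. At the saddle point you find C9-C3 with a bond order of 0.56 at the transition state and O4-C7 with a bond order of 0.22. C9-C3 stands at 57% of its change in bond order, and O4-C7 stands at 23% of its change in bond order. On average the two forming bonds stand at 40% of their change in bond order. The blind forecast that the transition state would be early does not hold: the saddle point is central.

What does the motion through that point look like? The path runs in one stage, and along the path C9-C3 changes before O4-C7. The structure has a synchronicity of 0.58 at the transition state. Of the stretching of the two forming bonds in the imaginary mode, C9-C3 makes up 82%.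

What about the bonds inside the two partners? Partner A shows C6-C5 with a bond order of 1.43 at the transition state and C9-C6 with a bond order of 1.23. Partner A also has C5-O4 with a bond order of 1.49, and partner B has C3-C7 with a bond order of 1.36.

Energies come next. Note how they are counted: unless something else is named, barriers are counted from the separated molecules and given in electronic energy, in the gas phase, at ωB97M-V/def2-TZVP//B3LYP-D3(BJ)/def2-SVP. This step's numbers are for its exo transition state. Which pair of frontier orbitals faces the narrower gap? The gap from the HOMO of partner B to the LUMO of partner A at B3LYP-D3(BJ)/def2-SVP, 4.5 eV, is smaller than the gap from the HOMO of partner A to the LUMO of partner B at B3LYP-D3(BJ)/def2-SVP, 6.1 eV. Does charge cross between the partners at the saddle point? Partner B has given up 0.24 e of charge at the transition state, and partner A has taken up 0.24 e of charge at the transition state.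

Where does the step end up? The two sides are separated by a reaction energy of -23.3 kcal/mol between the separate, relaxed molecules of the two sides, in electronic energy at ωB97M-V/def2-TZVP//B3LYP-D3(BJ)/def2-SVP in the gas phase.

What does it cost you to bend each partner? Partner A takes 22.3 kcal/mol of electronic energy to distort partner A into its transition-state shape at B3LYP-D3(BJ)/def2-SVP in the gas phase. Partner B takes 12.6 kcal/mol of electronic energy to distort partner B into its transition-state shape at B3LYP-D3(BJ)/def2-SVP in the gas phase. Against that stands an electronic interaction energy of -18.1 kcal/mol between the two distorted partners at the transition state at B3LYP-D3(BJ)/def2-SVP in the gas phase.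

And now the height of the climb, which you have been waiting for. One figure is a 16.7 kcal/mol barrier above the separated molecules, in electronic energy at B3LYP-D3(BJ)/def2-SVP in the gas phase. The second figure is a 24.5 kcal/mol barrier above the separated molecules, in electronic energy at ωB97M-V/def2-TZVP//B3LYP-D3(BJ)/def2-SVP in the gas phase. The blind forecast of 15.5 kcal/mol for the barrier in electronic energy above the separated molecules at ωB97M-V/def2-TZVP//B3LYP-D3(BJ)/def2-SVP in the gas phase proved 9.0 kcal/mol too low.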